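The forecaster could see two drawn structures, the product and the list of bonds that change; it could see no energy, no optimised geometry and no bond order. As to names, partner A is `C[N:6]1C[CH:1]1[OH:9]`, which bears C1, H9, N6 and O9, and partner B is `[H]/[N:8]=[N:4]/[H]`, which bears N4 and N8. Partner A is drawn as a three-membered ring made of N6, C1 and a methylene carbon, with a methyl group on N6 and a hydroxyl group, O9-H9, on C1. Partner B is drawn with a double bond between N4 and N8, each nitrogen bearing one hydrogen. In the product `C[N:6](C[CH:1]=[O:9])[NH:4][NH2:8]` the small ring is gone. N6-C1 breaks and N6-N4 forms, while O9-H9 breaks and N8-H9 forms. C1-O9 rises to a double bond, and N4-N8 drops to a single bond.

From these structures the forecaster pictured one cyclic exchange of bonds among six atoms. It reasoned that opening the small ring, making an aldehyde carbon and turning the nitrogen-nitrogen double bond into a hydrazine unit should all push the step forward. The forecaster thought that joining two nitrogen atoms would be intrinsically hard, and that the hydrogen transfer would have to keep pace with two changes among heavy atoms. The barrier was expected to be that of a plain ene-type step, and the forecaster assumed that opening of the ring would take something off it. The two heavy-atom bonds were expected to be about equally developed at the saddle point, the breaking carbon-nitrogen bond and the forming nitrogen-nitrogen bond alike. The forecaster judged the heat release to be moderate, so it expected a transition state in the middle of the path.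

Geometry comes first in the computed results. The reacting atoms form a ring of six atoms at the saddle point, which has a single imaginary frequency of 530i cm-1. For the new bond between the nitrogens the optimised structure has an N6-N4 distance of 2.00 Å at the transition state, against an N6-N4 distance of 1.42 Å at the product end of the path. On this length, the blind forecast of 1.95 Å for N6-N4 at the transition state is 0.05 Å shorter than the calculated value and counts as a hit. The ring bond that opens starts from an N6-C1 distance of 1.45 Å at the reactant end of the path and stands at an N6-C1 distance of 1.58 Å at the transition state. The forecast of 1.95 Å for N6-C1 is 0.37 Å longer than the calculated value. For the hydrogen on its way from oxygen to nitrogen, the same structure shows an O9-H9 distance of 1.46 Å and an N8-H9 distance of 1.13 Å.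

How far each bond has come is a matter of bond orders; the bond orders are of Wiberg's kind, in the IAO basis and the charges are IAO charges, at B3LYP-D3(BJ)/def2-SVP. By that count O9-H9 has covered 66% of the way to its product bond order at the transition state, and N8-H9 has covered 65% of the way to its product bond order. Among the heavy atoms, N6-N4 has covered 40% of the way to its product bond order, and N6-C1 has covered 23% of the way to its product bond order. Over all four, on average the four forming and breaking bonds stand at 49% of their change in bond order. Regarding the place of the saddle point on the path, the blind forecast that the transition state would be central holds: the saddle point is central.

The height remains. For the energies, the level is M06-2X/def2-TZVP//B3LYP-D3(BJ)/def2-SVP in the gas phase and the energies are given in electronic energy, unless something else is named; a barrier is counted from the separated molecules. At the level of the geometry the calculation finds a barrier of 15.2 kcal/mol in electronic energy above the separated molecules at B3LYP-D3(BJ)/def2-SVP in the gas phase. The single-point energies yield a barrier of 28.3 kcal/mol in electronic energy above the separated molecules at M06-2X/def2-TZVP//B3LYP-D3(BJ)/def2-SVP in the gas phase. Against this value, the blind forecast of 31.0 kcal/mol for the barrier in electronic energy above the separated molecules at M06-2X/def2-TZVP//B3LYP-D3(BJ)/def2-SVP in the gas phase lies 2.7 kcal/mol over the calculated value.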